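`CC(C)n1cnnc1SC[C:3](C(C)(C)C)=[O:5].[RuH:4]<-1<-2<-3<-4<-56(<-[NH2:6]CC[N]6S(=O)(=O)c6ccc(C)cc6)<-[cH]6[c]5(C)[cH]4[cH]3[c]2(C(C)C)[cH]16`

How steep is the climb for the ketone at C3-O5, lying beside the ruthenium hydride, to pick up hydrogen? Here is the step, from a triazole-bearing ketone and a ruthenium complex to the alcohol and the ruthenium amido complex: `CC(C)n1cnnc1SC[C:3](C(C)(C)C)=[O:5].[RuH:4]<-1<-2<-3<-4<-56(<-[NH2:6]CC[N]6S(=O)(=O)c6ccc(C)cc6)<-[cH]6[c]5(C)[cH]4[cH]3[c]2(C(C)C)[cH]16>>CC(C)n1cnnc1SC[C@H:3](C(C)(C)C)[OH:5].[Ru:4]<-1<-2<-3<-4<-56(<-[c]7(C)[cH]1[cH]2[c]3([cH]4[cH]57)C(C)C)[NH:6]CC[N]6S(=O)(=O)c1ccc(C)cc1`

C3 carries a tert-butyl group and a methylene, and that methylene leads through sulfur to an isopropyl triazole ring. The step is the reduction of a carbonyl group by a ruthenium hydride and the amine bound beside it. At the start Ru4 holds cymene and a tosylated ethylenediamine. H4 sits on the metal, H6 sits on N6, and both N6 and the nitrogen bearing the sulfonyl group are bonded to Ru4. The source of structures and energies is the neural network potential OrbMol v2. The two drawn molecules form a single complex at the start and at the end. In the drawing C3-H4 and O5-H6 form while Ru4-H4 and N6-H6 break.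

The forecaster had the structures, the type of step, the method and a remark on the start, but no number. The forecaster reasoned that the neutral arene-capped hydride was a strong hydride donor, and that the metal and the sulfonyl group made the proton on N6 acidic. It judged that O5 already held to H6 in the starting minimum through a hydrogen bond, which spent part of the attraction and kept the barrier moderate. It expected a concerted but uneven transfer, with H4 reaching C3 first and H6 lagging on N6 until after the saddle point. It weighed the tert-butyl group on C3, which hindered approach against the arene, against the electron-poor triazole beyond the neighbouring methylene, which made C3 a little more electrophilic, and it settled on a barrier a little above that of a simple ketone. On the overall energy, it reasoned that the bonds gained and lost stood close to balance and that nitrogen donation steadied the product metal, and it committed to a slightly uphill step. At the saddle point it pictured C3-H4 still long and Ru4-H4 stretched only a little.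

Now for the calculation. OrbMol v2 imitates ωB97M-V/def2-TZVPD, and a small network taught at this level on like steps corrected its electronic energies. Zero-point energy is left out of the electronic energies, and a hydrogen moves in this step. The zero is the starting form, in gas-phase electronic energy. The path climbs to a saddle point 13.3 kcal/mol above the start. The start is one located arrangement of the partners, in one conformer, which need not be the lowest. The step ends 3.7 kcal/mol above its start, and the final form faces a barrier that comes to 9.6 kcal/mol for the way back. On the barrier the forecaster gave 10.0 kcal/mol, which is 3.3 kcal/mol too low. On the end minus the start the forecaster named 3.0 kcal/mol, which is 0.7 kcal/mol too low.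

Look next at the atoms around the moving hydrogens. C3-H4 reads 1.19 Å at the top of the barrier, and at the top of the barrier Ru4-H4 measures 2.00 Å. The guess of 1.52 Å for C3-H4 in the transition state lay 0.33 Å too long. The guess of 1.73 Å for Ru4-H4 in the transition structure turned out 0.27 Å too short. O5-H6 is 1.31 Å at the top of the barrier, and N6-H6 is 1.18 Å at the top of the barrier. The hydride still bridges metal and carbon at the saddle point, nearer to carbon, while the proton is on the move. O5-C3 comes to 1.34 Å at the top of the barrier, and Ru4-N6 is 2.09 Å at the top of the barrier. The angle Ru4-H4-C3 measures 150° at the top of the barrier, and the angle N6-H6-O5 is 167° at the top of the barrier. No bond lengths are given for the start and the end, as too few were checked. The path runs through to the alcohol, and it is less sure that no ion pair, with the hydride alone moved, lies on the way behind a saddle point of its own.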